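`O=[c:3]1[o:8][n:5][c:2](-[c:7]2ccc(C(F)(F)F)o2)[o:4]1>>O=[C:3]=[O:8].FC(F)(F)c1cc[c:7]([N:5]=[C:2]=[O:4])o1`

`Cc1cc[c:7](-[c:2]2[n:5][o:8][c:3](=O)[o:4]2)o1>>Cc1cc[c:7]([N:5]=[C:2]=[O:4])o1.O=[C:3]=[O:8]`

The two reactions shown share their class: either one, taken from left to right as drawn, is a loss of carbon dioxide from a dioxazolone to an isocyanate (the Lossen type).

Same in both the trifluoromethyl member and the methyl member: the left-hand side is one molecule, a five-membered dioxazolone ring joined by a single bond to a furan ring. Going round the dioxazolone from C2: N5, O8, C3, O4, back to C2. C3 also carries the carbonyl oxygen, which has no label of its own. The link between the two rings is C7-C2, with C7 in the furan ring.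

The right-hand side is two molecules in each member. One is carbon dioxide: C3 with O8 and the carbonyl oxygen. The other is an isocyanate on the furan ring: the chain N5, C2, O4 hangs on C7.

Bond changes, one account for both members. The new bond is C7-N5. Gone are C7-C2, N5-O8 and C3-O4. C2-O4 rises to a double bond, and O8-C3 rises to a double bond. The dioxazolone ring is gone on the right-hand side.

The one changed group: trifluoromethyl in the trifluoromethyl member, methyl in the methyl member. On both sides of each reaction it is bonded to the furan carbon that shares the ring oxygen with C7. That puts it further off: on no atom whose bonds change, and next to none.

Reactants and products keep their gas-phase structures, and the solvent model is applied to these in a single-point calculation; neither the kind of energy nor the level changes: each number is an electronic reaction energy at B3LYP-D3(BJ)/def2-SVP; a difference of 1.0 kcal/mol or less is too close to call; above that, the lower reaction energy is the more negative or less positive one; either member's reaction energy is a difference between the separate, relaxed molecules of the two sides: right-hand side less left-hand side.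

The trifluoromethyl member has a reaction energy of -45.2 kcal/mol in the gas phase, the methyl member one of -42.1 kcal/mol, so that the trifluoromethyl member lies 3.1 kcal/mol lower.

The reaction energies in a conductor-like polarizable continuum model of acetonitrile are -43.2 kcal/mol (the trifluoromethyl member) and -39.7 kcal/mol (the methyl member), so that the trifluoromethyl member lies 3.5 kcal/mol lower.

The difference, the methyl member's reaction energy less the trifluoromethyl member's, is itself a reaction energy: that of a formal exchange, the methyl member's reaction run forwards and the trifluoromethyl member's run backwards.

Putting the conductor-like model of acetonitrile in place of the gas phase shifts the trifluoromethyl member's reaction energy by +2.0 kcal/mol and the methyl member's by +2.4 kcal/mol; with its sign, the difference is +3.1 kcal/mol before and +3.5 kcal/mol after the change, 0.4 kcal/mol apart.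

For 269 pairs from 190 reactions of the class, 0.2 kcal/mol is the median size of a difference's change, 1.1 kcal/mol that of a reaction energy's shift; in eight pairs out of ten the change is 0.5 kcal/mol or less; ranking is possible in the gas phase for 104 pairs: in the conductor-like model of acetonitrile the ranking comes out the same in 96, opposite in none, too close to call in 8; that count includes this pair.

If the pair is a new one of this class, take the difference as it stands in the gas phase and use that value in the conductor-like model of acetonitrile: eight pairs out of ten stay within 0.5 kcal/mol; the ranking is kept in 96 of 104 ranked pairs; the 0.2 kcal/mol of a difference compares with 1.1 kcal/mol for a reaction energy on its own: at least double; agreement between the two settings is counted; the accuracy of the continuum model is a separate matter.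

In this pair the difference changes by 0.4 kcal/mol, within the rule's 0.5 kcal/mol; in the gas phase as in the conductor-like model of acetonitrile, the lower reaction energy belongs to the trifluoromethyl member.

How often such an estimate holds was counted on some computed cases of the class; for further cases it may hold less often.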